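`CC[n:8]1[n:2][c:9](-c2ccccn2)[o:1][c:4]1=O`

An ethyl group on N8 and a pyridine ring on C9, joined through the ring carbon next to the pyridine nitrogen, are what the reacting atoms carry in `CC[n:8]1[n:2][c:9](-c2ccccn2)[o:1][c:4]1=O>>CC[N-:8][N+:2]#[C:9]c1ccccn1.O=[C:4]=[O:1]`. As drawn, from left to right, this step is a loss of carbon dioxide from a 1,3,4-oxadiazol-2(3H)-one to a nitrile imine.

What is the reactant? It is a five-membered ring of O1, C4, N8, N2 and C9. C4 is a carbonyl carbon, bonded to O1 and N8 and carrying an oxygen outside the ring. C9 stands between O1 and N2.

Which bonds break? Two ring bonds do: C9-O1 breaks and N8-C4 breaks. The ring opens into two molecules.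

What becomes of C4? It leaves with O1 and its carbonyl oxygen as carbon dioxide, and C4-O1 rises to a double bond.

What is the other product? It is an open chain that runs from the ethyl group through N8 and N2 to C9 and the pyridine ring. N8 bears a formal negative charge and N2 a formal positive charge, and C9-N2 is drawn there as a triple bond.

The structures are the gas-phase ones throughout, and a solvent model is laid on them in single-point calculations; every barrier here is an electronic energy at B3LYP-D3(BJ)/def2-SVP; each barrier stands above the reactant at its lowest located minimum. The barrier of this step is 53.3 kcal/mol in the gas phase, 52.6 kcal/mol in a conductor-like polarizable continuum model of toluene; that makes a shift of -0.7 kcal/mol. Across the 111 steps counted in this class, the median shift of the barrier is -2.1 kcal/mol; eight of ten lie between -2.8 kcal/mol and -1.4 kcal/mol; this step, itself counted, lies above that span. Should a further step of the class come up, to get the barrier in the conductor-like model of toluene, take 2.1 kcal/mol off the one in the gas phase; the margin that goes with the estimate is 0.7 kcal/mol, the farthest that the span runs from its median; what the margin covers is the shift's spread among the counted steps, not a model's error. For the step at hand, 53.3 kcal/mol less 2.1 kcal/mol gives 51.2 kcal/mol, while the conductor-like model of toluene gives 52.6 kcal/mol, so that 1.4 kcal/mol lies between the two, outside the margin; without the 2.1 kcal/mol of the rule the gap is 0.7 kcal/mol, the smaller of the two: here the 2.1 kcal/mol takes the estimate further off.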